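Two new bonds have to be made in `C[C:2]#[N+:4][CH2-:6].C/[CH:3]=[CH:5]/C1OCCO1>>C[C:2]1=[N:4][CH2:6][C@H:3](C)[C@H:5]1C1OCCO1`: C2-C5 and C6-C3. No bond is drawn as breaking outright. The double bond C5-C3 of the alkene drops to a single bond, and the triple bond between carbon and nitrogen on the left is drawn as a double bond in the product. In the left-hand molecule, N4 carries the formal positive charge and stands between C2, which bears a methyl group, and C6, a methylene end with the formal negative charge. In the alkene, C3 bears a methyl group and C5 bears the five-membered ring with its two oxygen atoms. C2 joins C5 and C6 joins C3, so a new five-membered ring closes, made of C2, N4, C6, C3 and C5. The product is drawn without formal charges.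

As drawn, from left to right, this step is a 1,3-dipolar cycloaddition of a nitrile ylide to an alkene.

The saddle point and the minima on both sides were optimised at B3LYP-D3(BJ)/def2-SVP in the gas phase. Every other level named below is a single point on those optimised structures. How high is the barrier at the geometry's own level? What do the other levels give for the same saddle point and for the whole step? How large is each difference from the geometry's own level?

The setting, unless another is named: electronic energy, B3LYP-D3(BJ)/def2-SVP, the gas phase, with a barrier measured from the separated molecules. The saddle point itself comes out with a 2.1 kcal/mol barrier in electronic energy above the separated molecules at B3LYP-D3(BJ)/def2-SVP in the gas phase. The first of the single points yields a 5.5 kcal/mol barrier in electronic energy above the separated molecules at M06-2X/def2-TZVP//B3LYP-D3(BJ)/def2-SVP in the gas phase. The next three single points share one functional and differ in basis set. That series opens with a 4.5 kcal/mol barrier in electronic energy above the separated molecules at ωB97X-D/def2-SVP//B3LYP-D3(BJ)/def2-SVP in the gas phase. It continues with a 5.3 kcal/mol barrier in electronic energy above the separated molecules at ωB97X-D/6-311+G(d,p)//B3LYP-D3(BJ)/def2-SVP in the gas phase. It closes with a 6.5 kcal/mol barrier in electronic energy above the separated molecules at ωB97X-D/def2-TZVP//B3LYP-D3(BJ)/def2-SVP in the gas phase. One single point remains, with the functional of the geometry's own level and another basis set. It yields a 1.5 kcal/mol barrier in electronic energy above the separated molecules at B3LYP-D3(BJ)/6-31G(d)//B3LYP-D3(BJ)/def2-SVP in the gas phase. With the complex of the two partners as the zero, the same single point comes to a 7.6 kcal/mol barrier in electronic energy above the complex of the two partners at B3LYP-D3(BJ)/6-31G(d)//B3LYP-D3(BJ)/def2-SVP in the gas phase. Keep basis-set superposition in mind: with a double-zeta basis, partners that sit close use each other's basis functions, so the complex and the saddle point both come out a few kcal/mol too low relative to the separated molecules.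

Now the whole step, from the left side to the right side, in the same order of levels. The sequence opens with a reaction energy that comes to -72.7 kcal/mol in electronic energy between the separate, relaxed molecules of the two sides at B3LYP-D3(BJ)/def2-SVP in the gas phase. Next stands a reaction energy that comes to -75.0 kcal/mol in electronic energy between the separate, relaxed molecules of the two sides at M06-2X/def2-TZVP//B3LYP-D3(BJ)/def2-SVP in the gas phase. The series with the shared functional opens with a reaction energy that comes to -82.0 kcal/mol in electronic energy between the separate, relaxed molecules of the two sides at ωB97X-D/def2-SVP//B3LYP-D3(BJ)/def2-SVP in the gas phase. It continues with a reaction energy that comes to -79.5 kcal/mol in electronic energy between the separate, relaxed molecules of the two sides at ωB97X-D/6-311+G(d,p)//B3LYP-D3(BJ)/def2-SVP in the gas phase. It closes with a reaction energy that comes to -77.1 kcal/mol in electronic energy between the separate, relaxed molecules of the two sides at ωB97X-D/def2-TZVP//B3LYP-D3(BJ)/def2-SVP in the gas phase. The remaining single point gives a reaction energy that comes to -75.5 kcal/mol in electronic energy between the separate, relaxed molecules of the two sides at B3LYP-D3(BJ)/6-31G(d)//B3LYP-D3(BJ)/def2-SVP in the gas phase.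

How far does each barrier stand from the one at the geometry's own level? Taken in the same order of levels, with B3LYP-D3(BJ)/def2-SVP as the reference, M06-2X/def2-TZVP//B3LYP-D3(BJ)/def2-SVP gives a barrier, counted from the separated molecules, that is 3.4 kcal/mol higher, in electronic energy in the gas phase. Within the series that shares a functional, with B3LYP-D3(BJ)/def2-SVP as the reference, ωB97X-D/def2-SVP//B3LYP-D3(BJ)/def2-SVP gives a barrier, counted from the separated molecules, that is 2.4 kcal/mol higher, in electronic energy in the gas phase. For the second single point of that series, with B3LYP-D3(BJ)/def2-SVP as the reference, ωB97X-D/6-311+G(d,p)//B3LYP-D3(BJ)/def2-SVP gives a barrier, counted from the separated molecules, that is 3.2 kcal/mol higher, in electronic energy in the gas phase. For its third, with B3LYP-D3(BJ)/def2-SVP as the reference, ωB97X-D/def2-TZVP//B3LYP-D3(BJ)/def2-SVP gives a barrier, counted from the separated molecules, that is 4.4 kcal/mol higher, in electronic energy in the gas phase. Last, with B3LYP-D3(BJ)/def2-SVP as the reference, B3LYP-D3(BJ)/6-31G(d)//B3LYP-D3(BJ)/def2-SVP moves the barrier, counted from the separated molecules, by no more than 0.6 kcal/mol, in electronic energy in the gas phase: the two values count as about the same.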